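How high is the barrier to turning this molecule about its central bond, you ask? Let us begin with the drawing in front of us. `C1CN(CCN/N=[CH:1]/[c:4]2ccc[cH:2][c:9]2-[c:3]2[c:10](ccc[c:5]2[O:7]C)[F:8])C[C@@H](C1)C(=O)O` Geometries and energies come from OrbMol v2, a neural network potential. Put a finger on C3-C9: it is the single bond that joins one benzene ring to a second benzene ring, and it is the bond that matters to us here. The motion is the passage of two joined aromatic rings through one plane. Now read the neighbours of that bond, atom by atom, on both rings. Around C3-C9, C10 bears a fluorine, C5 bears a methoxy group, C2 bears a hydrogen and C4 bears an alkene or imine carbon. Follow the chain outward from C4: its carbon is doubly bonded to a nitrogen, that nitrogen is bonded to a second nitrogen carrying a hydrogen, and a chain of methylene groups leads on to the nitrogen of a saturated ring, a piperidine with a carboxylic acid on one of its carbons. That whole tail travels with its ring during the turn.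

The drawing leaves some things open. Which atoms meet as the rings pass? How near do they come on each edge? Does C3-C9 itself stretch? What does the passage cost?

Take the shape first. The angle between the two ring planes is about 65° in the form it leaves, 6° at the saddle point and about 70° in the form it reaches. At the transition state C5 faces C2 and C10 faces C4, and the torsion angle C5-C3-C9-C4 is 172° at the saddle point. On the edge where C5 faces C2, the closest contact at the saddle point is O7···H2 at 1.90 Å. Where C10 passes C4, the nearest approach is F8···H1 at 2.27 Å. Now look at the hinge itself. At the transition state the angle C3-C9-C4 comes to 128°; it is 122° in the form it leaves and 121° in the form it reaches. C3-C9 is 1.49 Å in the form it leaves, 1.52 Å at the transition state and 1.49 Å in the form it reaches.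

Then turn to the cost. Barriers count from the first minimum, in gas-phase electronic energy, except where stated. Here is the answer to your question: the passage carries a barrier of 25.9 kcal/mol in electronic energy. The barrier comes from one initial conformer. The second minimum sits 1.1 kcal/mol above the first in electronic energy. The same pair of points gives 24.8 kcal/mol in electronic energy for the reverse step. The potential was trained to match ωB97M-V/def2-TZVPD. Adding thermal terms gives 26.8 kcal/mol as the free energy of activation at 298 K (low modes treated after Grimme), and the free energy of the step at 298 K comes to -0.9 kcal/mol. Only this passage was computed, not the one that brings C5 past C4.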